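`[RhH2+:5]<-1<-2(<-[P:2](CC[P:4]2(C)C)(C)C)(<-[OH]C)<-[CH2:1]=[CH:3]1CN([C@H]1CC(=O)c2ccccc12)[C@H]1c2c(cccc2)CCC1`

I start with the organic partner. It is a tertiary amine with an allyl arm, and the end alkene of that arm, C1 and C3, sits side-on on Rh5. The nitrogen also carries an indanone and a tetralin, each through a ring carbon beside a benzene ring. Here is the alkene dihydride complex: `[RhH2+:5]<-1<-2(<-[P:2](CC[P:4]2(C)C)(C)C)(<-[OH]C)<-[CH2:1]=[CH:3]1CN([C@H]1CC(=O)c2ccccc12)[C@H]1c2c(cccc2)CCC1>>[RhH+:5]<-1(<-[OH]C)([C@@H:3]([CH3:1])CN([C@@H]2CCCc3ccccc23)[C@@H]2c3ccccc3C(=O)C2)<-[P:2](CC[P:4]1(C)C)(C)C` Now I count what sits on the metal. At the start Rh5 carries bis(dimethylphosphino)ethane and methanol. H5 and a second hydride sit there too. The system carries one positive charge overall, with no counterion. The alkene starts lined up with the bond from Rh5 to H5, so no turn is in the barrier. I can name the event. The step is a hydride shift from a cationic rhodium dihydride to the end carbon of a bound alkene. Then I turn to my tools. Behind both geometries and energies stands OrbMol v2, a neural network potential.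

The forecaster saw the kind of step, the drawing and a short note on the start, and no number. The forecaster read a cationic rhodium centre with hydrides, a strongly donating chelating diphosphine and a weakly held methanol, and judged that little reorganisation stood before the hydrogen moved. It reasoned that H5 should go to C1 while the metal slid onto C3, leaving a secondary alkyl and a new methyl end. The positive charge made the alkene electrophilic, the hydride was labilised by the atom opposite it, and the spherical hydrogen orbital could bond toward both partners at once, all of which argued for a low barrier. Against that, the metal had to reach the hindered carbon carrying the aminomethyl arm, though the forecaster judged that the small methanol and phosphine methyls added only a little, and the electron-withdrawing amine slightly favoured the metal on C3. An alkyl hydride with a vacant site, perhaps held by an agostic contact, pointed to a roughly level or mildly downhill step and an early-to-middle saddle point. It therefore settled on a low barrier, with the bond from the metal to H5 stretching only a little and H5 still clearly on the metal as it began to touch C1.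

Now the calculation. OrbMol v2 imitates ωB97M-V/def2-TZVPD, and a small network taught at this level on like steps corrected the electronic energies. I fix my scale before I read anything. Counting starts at the starting minimum, with gas-phase electronic energy. I read a climb of 5.3 kcal/mol to the saddle point. A single starting conformer lies behind the barrier. The guess for the barrier, 7.0 kcal/mol, ended up 1.7 kcal/mol too high. The end lies at 0.1 kcal/mol against the start, which counts as level. I keep the bookkeeping in view. The electronic energies include no zero-point energy, and a hydrogen moves in this step. Forms with the ligands rearranged were not computed.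

Then I follow the atoms. C1-H5 forms, and Rh5-H5 and Rh5-C1 pass into an agostic contact. Rh5-H5 runs from 1.58 Å at the start to 1.63 Å in the transition state and to 1.88 Å at the end. For Rh5-H5 at the transition state the guess was 1.66 Å, 0.03 Å too long. The saddle-point length of C1-H5 is left out, as the method fixes it less well. C1-H5 is 1.18 Å at the end. Rh5-C1 passes from 2.26 Å at the start to 2.24 Å at the saddle and to 2.34 Å at the end. The angle Rh5-H5-C1 runs from 69° through about 90° at the saddle to 97°. At the end H5 and C1 are held by Rh5 in an agostic contact that is not drawn. I turn to the alkene carbons. At the transition state C3-C1 reads 1.42 Å; it is 1.37 Å at the start and 1.49 Å at the end. Rh5-C3 runs from 2.14 Å at the saddle point to 2.06 Å at the end. I look at the chelate last. At the start Rh5-P2 is 2.26 Å, at the transition state 2.31 Å, at the end 2.36 Å. Rh5-P4 moves from 2.36 Å through 2.31 Å at the saddle to 2.22 Å.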